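The forecaster thought first of the ends that must meet on seeing this drawing: `C=C/[CH:1]=[N+:3](/C)[CH2-:5].C/[CH:8]=[CH:4]/CC#N>>C=C[C@@H:1]1[N:3](C)[CH2:5][C@H:8](C)[C@H:4]1CC#N`. The step drawn here, read from left to right, is a 1,3-dipolar cycloaddition of an azomethine ylide to an alkene. Partner A is `C=C/[CH:1]=[N+:3](\[CH2-:5])C`, which bears C1, N3 and C5, and partner B is `C/[CH:8]=[CH:4]/CC#N`, which bears C4 and C8. C1 carries the vinyl group, C5 is a bare methylene end, C8 carries a methyl group and C4 carries a cyanomethyl chain. C1-C4 and C5-C8 are the two bonds that form, and a ring of five atoms closes with them.

What can be foretold from the drawing alone? The forecaster judged the alkene essentially unactivated. It reasoned that a methylene insulated the cyano group from C4. The forecaster thought the vinyl group would temper the ylide by spreading its negative charge. The forecaster concluded that the barrier above the complex should exceed that for an activated alkene.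

How would the two distances compare? The forecaster reasoned that unsubstituted C5 was the most nucleophilic end of the ylide. C5-C8 should therefore be the shorter distance at the transition state. C1-C4 was expected to be the longer one, since the vinyl group would stabilise C1. And the position of the transition state along the path? The forecaster concluded that a distinctly exothermic ring closure would leave the transition state central.

Each of these claims now needs a number, and a number needs a convention. What has to be fixed before any energy can mean anything? Unless something else is named, an energy here is an electronic energy at ωB97M-V/def2-TZVP on geometries from B3LYP-D3(BJ)/def2-SVP in the gas phase and a barrier is counted from the complex of the two partners.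

Which orbitals face each other across the two partners? The calculation places the HOMO of partner A at -4.2 eV at B3LYP-D3(BJ)/def2-SVP and the LUMO of partner B at 0.1 eV at B3LYP-D3(BJ)/def2-SVP. The reverse pairing needs checking too, with the HOMO of partner B at -7.2 eV at B3LYP-D3(BJ)/def2-SVP and the LUMO of partner A at -0.9 eV at B3LYP-D3(BJ)/def2-SVP. The gap from the HOMO of partner B to the LUMO of partner A at B3LYP-D3(BJ)/def2-SVP, 6.3 eV, is larger than the gap from the HOMO of partner A to the LUMO of partner B at B3LYP-D3(BJ)/def2-SVP, 4.3 eV.

How high is the climb, and does the answer hang on one method? One set of structures, the saddle point and the minima on both sides as optimised at B3LYP-D3(BJ)/def2-SVP, gives a barrier in electronic energy above the complex of the two partners in the gas phase of 9.3 kcal/mol at B3LYP-D3(BJ)/def2-SVP, 8.6 kcal/mol at B3LYP-D3(BJ)/6-31G(d), 11.1 kcal/mol at B3LYP-D3(BJ)/def2-TZVP, 8.5 kcal/mol at M06-2X/6-31G(d) and 10.3 kcal/mol at ωB97M-V/def2-TZVP. The blind forecast of 16.5 kcal/mol for the barrier in electronic energy above the complex of the two partners at ωB97M-V/def2-TZVP//B3LYP-D3(BJ)/def2-SVP in the gas phase lies 6.2 kcal/mol over the calculated value. And what separates the two ends of the path? The computed structures arrive at a reaction energy that comes to -60.8 kcal/mol between the minima at the two ends of the path, in electronic energy at ωB97M-V/def2-TZVP//B3LYP-D3(BJ)/def2-SVP in the gas phase. Does anything stand between those ends apart from the saddle point? The path runs in one stage.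

What, then, does the saddle point look like, distance by distance? The optimised structure has C1-C4 measuring 2.54 Å at the transition state. The forecast of 2.35 Å for C1-C4 is 0.19 Å shorter than the calculated value. The other new bond needs the same check, and the structure has C5-C8 measuring 2.25 Å. The forecast of 2.20 Å for C5-C8 is 0.05 Å shorter than the calculated value and counts as a hit. For scale, the finished ring has C1-C4 measuring 1.54 Å at the product end of the path and C5-C8 measuring 1.55 Å.

Distances alone leave a doubt, so what do the bonds themselves report? The bond orders are of Wiberg's kind, in the IAO basis and the charges are IAO charges, at B3LYP-D3(BJ)/def2-SVP. The saddle point has C1-C4 with a bond order of 0.23 at the transition state and C5-C8 with a bond order of 0.35. The same structure carries C1-N3 with a bond order of 1.27, C4-C8 with a bond order of 1.57 and N3-C5 with a bond order of 1.31. How much charge has crossed between the partners by then? Partner A has given up 0.14 e of charge at the transition state, and partner B has taken up 0.14 e of charge at the transition state.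

How far has each new bond come on its way to the product? C1-C4 has covered 24% of the way to its product bond order at the transition state, and C5-C8 has covered 35% of the way to its product bond order. The two forming bonds have made 29% of their change in bond order on average, and the calculation adds a synchronicity of 0.82 at the transition state. Where does that place the saddle point on the path? The blind forecast that the transition state would be central does not hold: the transition state is early.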